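The question is which bonds change in the step `[H]/[N:6]=[C:7](\ON)[O:8][CH3:5]>>NO[C:7]([NH:6][CH3:5])=[O:8]`, how its barrier differs between two kinds of calculation, and where it stands among the steps of its class. As drawn, C7 carries three heteroatoms: N6 by a double bond, O8 by a single bond and the oxygen of an aminooxy group by a single bond, while N6 bears one hydrogen and O8 bears the methyl group whose carbon is C5. A class here gathers steps in which the same bonds change; in this step a carbon-nitrogen bond forms, a carbon-oxygen bond breaks, a carbon-oxygen single bond becomes a double bond and a carbon-nitrogen double bond becomes a single bond; its fellow members are steps that start from one molecule, from two public data sets, recomputed here. In the steps of one class the same bonds change and the same ones share an atom; the members have at most 9 non-hydrogen atoms. The reactant is an iminocarbonate with two different groups on oxygen at C7, the methoxy group and the aminooxy group. The atoms C5, O8, C7 and N6 lie in a chain in that sequence, and the two ends of the chain, C5 and N6, are the atoms that become bonded. C5-O8 breaks and C5-N6 forms, C7-O8 rises to a double bond and C7-N6 drops to a single bond. At the saddle point these reacting atoms form a ring of four atoms. The product, an isomer of the reactant, is a carbamate: N6 now bears the methyl group and one hydrogen, and O8 is the carbonyl oxygen on C7. Gas phase, electronic energies, barriers from the minimum at the reactant end of the path; the geometries come from B3LYP-D3(BJ)/def2-SVP. The barrier of this step: 56.5 kcal/mol at B3LYP/def2-SVP; 56.0 kcal/mol at B3LYP-D3(BJ)/def2-SVP; the move, -0.5 kcal/mol. For that change the class's median is -0.5 kcal/mol over 50 steps computed alike; eight of ten lie between -1.0 kcal/mol and -0.1 kcal/mol; this step lies inside that span. The class's median move is small, -0.5 kcal/mol, so it is the allowance that counts; for a next step computed alike expect the barrier at B3LYP-D3(BJ)/def2-SVP within 0.5 kcal/mol of its barrier at B3LYP/def2-SVP plus the class's median: the sum lay that near in eight of ten or more of the steps counted. This step itself: 56.5 kcal/mol at B3LYP/def2-SVP against 56.0 kcal/mol at B3LYP-D3(BJ)/def2-SVP, 0.5 kcal/mol apart; with the median added 56.0 kcal/mol, 0.0 kcal/mol apart: within the allowance. The 50 steps counted include this step.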